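Which bonds have to be made and broken in `[CH:7]#[N+:8][S-:5].C[C:2](C)=[CH:6]c1ccccc1Cl>>C[C:2]1(C)[CH:7]=[N:8][S:5][C@@H:6]1c1ccccc1Cl`? Two bonds form, C7-C2 and S5-C6. No pair of atoms comes apart entirely: C2-C6 drops to a single bond, and C7-N8 drops to a double bond.

What does each reactant bring to these changes? One reactant, `[CH:7]#[N+:8][S-:5]`, is a chain of three atoms: C7, N8 and S5. C7 carries one hydrogen and is triply bonded to N8. N8 bears a formal plus charge, and S5, singly bonded to N8, bears a formal minus charge. The other reactant, `C[C:2](C)=[CH:6]c1ccccc1Cl`, is an alkene with its double bond between C2 and C6. C2 carries two methyl groups. C6 carries one hydrogen and a benzene ring, which has a chlorine on the carbon next to the point of attachment.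

Which end of the chain meets which alkene carbon? C7, the carbon end, joins C2, the carbon with the two methyl groups. S5, the sulfur end, joins C6, the carbon with the chlorinated ring. Each end of the chain thus takes one alkene carbon, and N8 stays between them.

What structure comes out? The product is `C[C:2]1(C)[CH:7]=[N:8][S:5][C@@H:6]1c1ccccc1Cl`, and its ring has five members: C2, C7, N8, S5 and C6. C2 is now a ring carbon that holds both methyl groups. C7 keeps its hydrogen and is doubly bonded to N8. S5 is singly bonded to N8 and C6, and the formal charges of the chain are gone. C6 holds its hydrogen and the chlorinated ring, and it is drawn as a stereocentre with one configuration.

What does it cost to reach the saddle point on the way to this ring?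

Energies are electronic, at B3LYP-D3(BJ)/def2-SVP; the barrier is counted from the complex of the two partners; each number in a solvent rests on single points at the gas-phase geometries and is set against the gas phase; 0.5 kcal/mol or less counts as about the same. In the calculation the step has a barrier of 13.1 kcal/mol in the gas phase.

In acetonitrile the conductor-like model raises the barrier by 0.6 kcal/mol and SMD raises it by 0.7 kcal/mol. In toluene the conductor-like model raises the barrier by 0.3 kcal/mol and SMD raises it by 0.7 kcal/mol: the first counts as about the same as in the gas phase. In the conductor-like model the barrier comes out about the same in acetonitrile and in toluene: 0.3 kcal/mol apart.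

The charges are IAO charges. The labelled atoms are, as drawn, C7, N8 and S5 of the chain and C2 and C6 of the alkene: C7-C2 and S5-C6 form at them, C2-C6 drops to a single bond, and C7-N8 drops to a double bond. Signs aside, the labelled atoms bear about as much charge at the transition state as at the reactant end of the path. Take 100 steps computed alike whose labelled atoms bear about as much charge, signs aside, at the transition state: acetonitrile in the conductor-like model lowers the barrier in 46 of them, leaves it about the same in 36 and raises it in 18; this step is among the 18 with the higher barrier; in SMD acetonitrile raises this step's barrier.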